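What the forecaster could see were the structures, the bonds that change, the level and the medium; what it could not see was any number of the calculation. The step as drawn is `[OH+]=C([CH:9]=[CH2:3])/[CH:7]=[CH:2]/c1ccc(C(F)(F)F)cc1>>OC1=[CH:7][C@H:2](c2ccc(C(F)(F)F)cc2)[CH2:3][CH+:9]1`. The step drawn here, read from left to right, is a Nazarov cyclisation. On the left, the protonated carbonyl carbon carries two arms: a vinyl arm through C9 to the methylene end C3, and a second arm through C7 to C2. C2 bears a benzene ring with a trifluoromethyl group. The product is drawn with a five-membered ring bearing a hydroxy group. Its formal charge stands on C9, and C2 is a stereocentre carrying the aryl ring. C3-C2 forms, while C3-C9, C7-C2 and the carbonyl C=O each drop to a single bond, and the bond from the carbonyl carbon to C7 rises to a double bond.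

From these structures one would expect a cation spread over the five carbons from C3 to C2, with the two end carbons swinging together. The forecaster reasoned that charge reaching C2 would spread into the aryl ring, and that this conjugation would be lost on pyramidalization at C2. The forecaster argued that a ring with a trifluoromethyl group would stabilize the open cation less than an unsubstituted ring, and that the penalty for leaving conjugation would be correspondingly smaller. The forecaster expected the aryl group to lower the barrier a little. The forecaster expected the new C3-C2 bond to be still long at the transition state. The forecaster pictured the step as a trade of styryl conjugation for a cyclic hydroxy-substituted allyl cation. The forecaster judged that trade roughly thermoneutral and concluded that the transition state should sit in the middle of the path.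

The calculation locates a saddle point with a single imaginary frequency of 503i cm-1, and the path runs in one stage. Energies are given in electronic energy at ωB97M-V/def2-TZVP//B3LYP-D3(BJ)/def2-SVP in the gas phase, unless something else is named, and a barrier is counted from the reactant at its lowest located minimum. The climb to the transition state comes to a 22.2 kcal/mol barrier in electronic energy above the reactant at its lowest located minimum at ωB97M-V/def2-TZVP//B3LYP-D3(BJ)/def2-SVP in the gas phase. The blind forecast of 15.0 kcal/mol for the barrier in electronic energy above the reactant at its lowest located minimum at ωB97M-V/def2-TZVP//B3LYP-D3(BJ)/def2-SVP in the gas phase came out 7.2 kcal/mol too low. Across the whole step the calculation has a reaction energy in electronic energy between the separate, relaxed molecules of the two sides at ωB97M-V/def2-TZVP//B3LYP-D3(BJ)/def2-SVP in the gas phase that comes to 9.2 kcal/mol. At this level the step comes out more uphill than the roughly thermoneutral trade that the forecaster expected.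

Next comes the geometry of the new bond. Along the path the optimised structures have C3-C2 measuring 1.55 Å at the product end of the path and C3-C2 measuring 1.98 Å at the transition state. The forecast of 2.15 Å for C3-C2 came out 0.17 Å too long.

Charges are IAO charges and bond orders are Wiberg bond orders in the IAO basis, at B3LYP-D3(BJ)/def2-SVP. At the methylene end the calculation has -0.18 e on C3 at the reactant end of the path and -0.20 e on C3 at the transition state. The aryl-bearing end has 0.00 e on C2 at the reactant end of the path and -0.05 e on C2 at the transition state. The saddle point carries a C3-C2 bond order of 0.51, alongside a C3-C9 bond order of 1.38 and a C7-C2 bond order of 1.26. C3-C2 has made 51% of its change in bond order. The blind forecast that the transition state would be central holds: the transition state is central.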